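Two bonds have to be made and none broken outright in `Br[C:4]#[N+:9][O-:7].COC(=O)[C:8]#[C:6]C(C)(C)C>>COC(=O)[c:8]1[o:7][n:9][c:4](Br)[c:6]1C(C)(C)C`: C4-C6 and O7-C8. As drawn, from left to right, this step is a 1,3-dipolar cycloaddition of a nitrile oxide to an alkyne. One molecule is bromonitrile oxide: bromine sits on C4, C4 is triple-bonded to N9, N9 carries the formal plus charge, and O7 on N9 carries the formal minus charge. The other molecule is an alkyne with C8 triple-bonded to C6, a methyl ester group on C8 and a tert-butyl group on C6. The new C4-C6 bond joins the bromine-bearing carbon to the tert-butyl-bearing carbon, and the new O7-C8 bond puts the oxygen on the ester-bearing carbon. C4-N9 and C6-C8, drawn triple in the reactants, are ring bonds in the product. What comes out is an isoxazole, a five-membered ring of O7, N9, C4, C6 and C8 with no formal charges left. Geometries from B3LYP-D3(BJ)/def2-SVP; on them electronic energies in the gas phase, barriers from the separated molecules. -3.9 kcal/mol: by so much this step's barrier moves from M06-2X/def2-TZVP, 17.9 kcal/mol, to ωB97M-V/def2-TZVP, 14.0 kcal/mol. Among the 138 steps of its class computed alike the median move is -3.0 kcal/mol; between -3.8 kcal/mol and -1.6 kcal/mol lie eight of ten: this step lies under the lower end of that span. An estimate for a next step of the class computed alike: its barrier at M06-2X/def2-TZVP and the class's median on top, 1.4 kcal/mol either way, for the barrier at ωB97M-V/def2-TZVP; eight of ten or more of the counted steps bear that out. This step's own barriers, 17.9 kcal/mol at M06-2X/def2-TZVP and 14.0 kcal/mol at ωB97M-V/def2-TZVP, differ by 3.9 kcal/mol; the class's median added gives a sum of 14.9 kcal/mol, 0.9 kcal/mol away: within the allowance; the allowance is the greater distance from the median to an end of the span, so a step past the end nearer the median may still lie within it. This step is itself among the 138 steps counted.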